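Let us put the step on the board: `CC(C)(C)[C:5]#[N+:8][CH2-:9].c1coc([C:7]#[CH:2])n1>>CC(C)(C)[C:5]1=[N:8][CH2:9][CH:2]=[C:7]1c1ncco1`. On the first look the forecaster pictured two reactive ends on the left-hand molecule: a nucleophilic carbon at C9 and an electrophilic carbon at C5, a picture that is probably mistaken, since the more nucleophilic end of such a dipole is usually the nitrile carbon, C5. The step drawn here, read from left to right, is a 1,3-dipolar cycloaddition of a nitrile ylide to an alkyne. Partner A is `[CH2-:9][N+:8]#[C:5]C(C)(C)C`, which bears C5, N8 and C9, and partner B is `[CH:2]#[C:7]c1ncco1`, which bears C2 and C7. We can read a good deal off the drawing before anyone computes anything. C5 carries the tert-butyl group, C7 carries the oxazole ring, and C2 is the terminal carbon of the alkyne. Two bonds form, C5-C7 and C9-C2. The product holds a five-membered ring. In it C5 is double-bonded to N8, and C2 is double-bonded to C7.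

Now let us follow the forecaster through the rest of its reasoning. The forecaster reasoned that both new bonds would close in one step. It argued that the filled orbital of the dipole would meet the empty orbital of the alkyne, which should carry its largest coefficient on C2. The oxazole ring was thought to withdraw electrons from the triple bond. On the probably mistaken view that C9 is the nucleophilic end, the filled orbital should be concentrated on C9, and the forecaster expected C9-C2 to be the shorter forming bond at the transition state. C5-C7 should stay long there. The forecaster assumed a strong polarity match and an easy addition from a weakly bound complex, and it guessed a definite figure for the barrier. It reasoned that the step should release a great deal of energy, and that the transition state should come early, with both forming bonds still distant from their final lengths.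

Now we turn to the saddle point itself. The calculation finds a single imaginary frequency of 298i cm-1, and the path has a single stage. At the C5-C7 end the optimised structure has C5-C7 at 2.57 Å at the transition state, and the forecast of 2.60 Å for C5-C7 turned out 0.03 Å too long, which counts as a hit. At the other end of the dipole we have C9-C2 at 2.44 Å. The forecast of 2.20 Å for C9-C2 turned out 0.24 Å too short. The finished ring has C5-C7 at 1.51 Å at the product end of the path and C9-C2 at 1.49 Å.

What about the energies of this step? What follows is electronic energy at PBE0-D3(BJ)/def2-TZVP on geometries from B3LYP-D3(BJ)/def2-SVP in the gas phase, with each barrier counted from the complex of the two partners, wherever nothing else is named. Across the whole step the computed result is a reaction energy of -97.6 kcal/mol at PBE0-D3(BJ)/def2-TZVP//B3LYP-D3(BJ)/def2-SVP in the gas phase, in electronic energy, between the minima at the two ends of the path. For the climb to the saddle point, the calculation gives a 4.8 kcal/mol barrier at PBE0-D3(BJ)/def2-TZVP//B3LYP-D3(BJ)/def2-SVP in the gas phase, in electronic energy, above the complex of the two partners. The blind forecast of 8.0 kcal/mol for the barrier in electronic energy above the complex of the two partners at PBE0-D3(BJ)/def2-TZVP//B3LYP-D3(BJ)/def2-SVP in the gas phase turned out 3.2 kcal/mol too high. What do the two molecules pay to reach that geometry? Deforming the dipole carries an electronic distortion energy of partner A of 8.6 kcal/mol at B3LYP-D3(BJ)/def2-SVP in the gas phase. Deforming the alkyne carries an electronic distortion energy of partner B of 5.6 kcal/mol at B3LYP-D3(BJ)/def2-SVP in the gas phase. Between the two deformed molecules stands an electronic interaction energy of -14.9 kcal/mol between the two distorted partners at the transition state at B3LYP-D3(BJ)/def2-SVP in the gas phase.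

Last comes the question of where on the path this saddle point sits. The charges are IAO charges and the bond orders are of Wiberg's kind, in the IAO basis, at B3LYP-D3(BJ)/def2-SVP. The new contacts show a C5-C7 bond order of 0.14 at the transition state and a C9-C2 bond order of 0.22. The old framework shows a C7-C2 bond order of 2.60 and a C9-N8 bond order of 1.43. Looking at the motion over the barrier, of the stretching of the two forming bonds in the imaginary mode, C9-C2 makes up 80%. For the pair of new bonds, the calculation reports a synchronicity of 0.78 at the transition state. C5-C7 has made 14% of its change in bond order at the transition state, and C9-C2 has made 21% of its change in bond order. On average the two forming bonds stand at 17% of their change in bond order. The blind forecast that the transition state would be early holds: the transition state is early.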